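How far along its path does the saddle point of this step lie, and how does that place the step among the others of its class? The reaction as drawn is `C=C[C:9]#[N+:7][O-:6].FC(F)(F)Oc1cccc([CH:5]=[O:3])c1>>C=C[C:9]1=[N:7][O:6][C@H:5](c2cccc(OC(F)(F)F)c2)[O:3]1`, and its reacting atoms carry these groups: C9 bears a vinyl group, C5 bears one hydrogen and a benzene ring, and that ring has a trifluoromethoxy group on the ring carbon meta to the one holding C5. The step drawn here, read from left to right, is a 1,3-dipolar cycloaddition of a nitrile oxide to a carbonyl group.

The answer starts with the two partners. The nitrile oxide `C=C[C:9]#[N+:7][O-:6]` is a chain of three reacting atoms, C9, N7 and O6. C9 is joined to N7 by a triple bond, N7 carries a formal positive charge, and O6 carries a formal negative charge and stands at the end of the chain. No hydrogen stands on any of these three atoms, and the vinyl group is the one substituent of the chain. The aldehyde `FC(F)(F)Oc1cccc([CH:5]=[O:3])c1` brings the double bond between C5 and O3. O3 has no other neighbour, while the benzene ring stands directly on C5. The trifluoromethoxy group, three fluorine atoms on one carbon and joined through an oxygen to the ring, stands on that ring.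

Two bonds form in this step: C9-O3 joins the carbon end of the chain to the oxygen of the aldehyde, and O6-C5 joins the oxygen end of the chain to the carbon of the aldehyde. C9-N7 drops to a double bond, and O3-C5 drops to a single bond. N7-O6 is drawn as a single bond on both sides. The product is `C=C[C:9]1=[N:7][O:6][C@H:5](c2cccc(OC(F)(F)F)c2)[O:3]1`, which carries no formal charges. Its cycle runs from C9 through N7, O6, C5 and O3 and back to C9. C5 now holds O3, O6, its hydrogen and the benzene ring, and it is drawn with a defined configuration. C9 keeps the vinyl group. The vinyl group, the benzene ring and the trifluoromethoxy group stand in the product as they stand in the partners. At the saddle point the reacting atoms form a ring of five atoms.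

A bond's progress is the share made of its change in Wiberg bond order from end to end of the path; the energies, electronic, in the gas phase, at B3LYP-D3(BJ)/def2-SVP, count from the complex of the two partners. The barrier comes to 18.2 kcal/mol, the reaction energy to -19.3 kcal/mol. The saddle point has C9-O3 at 1.92 Å (bond order 0.34) and O6-C5 at 2.15 Å (bond order 0.29). There the two forming bonds have come 32% of their way on the mean; in its class, 50 steps computed alike, the median is 30% and eight of ten lie between 27% and 31%: this step lies at the upper edge of that span, within a point of its end. Of these steps the half with a reaction energy of -28.4 kcal/mol or under has its saddle points at a median of 29%, the other half at 31%: in this class the bonds have come less far at the saddle points of the more downhill steps; this step is of the less downhill half. Taken class by class, 154 classes computed alike: the classes' saddle points lie at a median of 26% in the third with the most downhill median reaction energies (-108.0 kcal/mol to -35.0 kcal/mol), 39% in the middle third, 51% in the third at the uphill end (-10.0 kcal/mol to +38.3 kcal/mol); this step's class, at -28.4 kcal/mol, belongs to the middle third; for related steps textbooks know this direction, the more downhill the earlier the saddle point, as the Hammond postulate. A next step of this step's class has 3 points to allow for around the class's median: eight of ten or more of its steps keep within that; less far the more downhill that next step is. This step's reaction energy is better taken from ωB97M-V/def2-TZVP, which on the same geometries gives -30.8 kcal/mol. At ωB97M-V/def2-TZVP the median reaction energy for this step's class would be about -38 kcal/mol in place of -28.4 kcal/mol.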